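`[CH3:1][OH:9].CC(C)(c1cccc(Cl)c1)[CH:2]=[O:7]>>[CH2:1]=[O:9].CC(C)(c1cccc(Cl)c1)[CH2:2][OH:7]`

`[CH3:1][OH:9].CC(C)(c1ccccn1)[CH:2]=[O:7]>>[CH2:1]=[O:9].CC(C)(c1ccccn1)[CH2:2][OH:7]`

As drawn, from left to right, either reaction is an uncatalysed transfer of two hydrogens from an alcohol to a carbonyl group.

One change only: the aromatic ring on the quaternary carbon of the aldehyde. The 3-chlorophenyl member carries a benzene ring with chlorine meta to the point of attachment; the 2-pyridyl member carries a pyridine ring attached through the carbon next to its ring nitrogen. Both rings are six-membered. Everything else is shared. The alcohol is methanol in both: C1 is its carbon, O9 its oxygen, H1 one of the hydrogens on C1, and H9 the hydroxyl hydrogen. The other molecule is an aldehyde, with C2 as carbonyl carbon and O7 as carbonyl oxygen. C2 is bonded to a carbon that also holds two methyl groups and the ring. The changed group stands on no reacting atom: it sits on the neighbour of C2, and that neighbour gains and loses no bond as drawn. Now the bonds, identical for both members. H1-C2 forms and H9-O7 forms; H1-C1 breaks and O9-H9 breaks. C1-O9 rises to a double bond, and C2-O7 drops to a single bond. The products are formaldehyde and a primary alcohol that keeps the ring and both methyl groups, with C2 now a methylene end bearing the hydroxyl group.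

The geometries come from B3LYP-D3(BJ)/def2-SVP for both kinds of energy, the harmonic frequencies from the same level; no lower barrier is named where the two lie within 1.0 kcal/mol; for either member a barrier is the height above the separated molecules; the level B3LYP-D3(BJ)/def2-SVP and the gas phase apply to every barrier here; a free energy here means 298.15 K and an ideal gas at 1 atm for every molecule; two freely moving molecules have become one body at the saddle point, which trades translation and rotation for vibration, and the free energy counts this trade where the electronic energy does not.

The 3-chlorophenyl member comes to a barrier of 21.5 kcal/mol in electronic energy, the 2-pyridyl member to one of 19.7 kcal/mol, a gap of 1.8 kcal/mol with the 2-pyridyl member as the lower.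

In free energy, the 3-chlorophenyl member has a barrier of 31.5 kcal/mol and the 2-pyridyl member one of 29.8 kcal/mol: the two lie 1.7 kcal/mol apart, and the 2-pyridyl member has the lower barrier.

Between electronic energy and free energy the two barriers move by +10.0 kcal/mol (the 3-chlorophenyl member) and +10.1 kcal/mol (the 2-pyridyl member): the gap (the 2-pyridyl member's barrier less the 3-chlorophenyl member's) goes from -1.8 kcal/mol to -1.7 kcal/mol and so moves by 0.1 kcal/mol.

Across 250 counted pairs of 226 reactions in this class, the sizes of the moves have these medians: 9.8 kcal/mol for a barrier, 0.5 kcal/mol for a gap; for eight of ten gaps the move is 0.9 kcal/mol or less; among the 136 pairs with a called gap in electronic energy the order is the same in free energy for 110, the other way round for none and too close to call for 26; this pair is among those counted.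

With a further pair of the class in view, the estimate of the gap in free energy is the gap in electronic energy, to within 0.9 kcal/mol in eight cases of ten; the barriers themselves move at least twice as far: 9.8 kcal/mol in the median against 0.5 kcal/mol; these numbers are on the change of the kind of energy alone, not on how true the harmonic treatment is.

The gap of this pair moves by 0.1 kcal/mol, which lies within the 0.9 kcal/mol that covers eight cases of ten; the 2-pyridyl member has the lower barrier in electronic energy and in free energy alike: the order holds.

How often such an estimate holds was counted on some computed cases of the class; for further cases it may hold less often.

The electronic barriers are better taken from ωB97M-V/def2-TZVP, which on the same geometries gives 30.5 kcal/mol for the 3-chlorophenyl member and 28.7 kcal/mol for the 2-pyridyl member.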